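Let us put the two partners on the board and read them as drawn. The first is `C[C:4]#[N+:2][N-:5]c1ccccc1`. C4 carries a methyl group and is triply bonded to N2, which bears the formal positive charge. N2 is joined to N5, which bears the formal negative charge and holds the phenyl ring. The second partner is `CO[C:7]#[C:6]C`, an alkyne with a methoxy group on C7 and a methyl group on C6.

Now the product, `CO[c:7]1[n:5](-c2ccccc2)[n:2][c:4](C)[c:6]1C`. It contains a five-membered ring made of C4, N2, N5, C7 and C6. Two bonds form: C4-C6 is a new bond between the two methyl-bearing carbons, and N5-C7 is a new bond between the phenyl-bearing nitrogen and the methoxy-bearing carbon. The formal charges on N2 and N5 are gone in the product as drawn. The whole change is written as `C[C:4]#[N+:2][N-:5]c1ccccc1.CO[C:7]#[C:6]C>>CO[c:7]1[n:5](-c2ccccc2)[n:2][c:4](C)[c:6]1C`.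

The saddle point and the minima on both sides of it come from optimisation at B3LYP-D3(BJ)/def2-SVP. Every other level we discuss is a single point on those same structures. That leaves us with the questions we want on the board. How high is the climb from the complex of the two partners to the saddle point? How much does that number differ when the level is exchanged? And what does the same exchange do to the energy of reaction?

Here we need a convention for our energies: barriers are counted from the complex of the two partners; unless something else is named they are given in electronic energy, in the gas phase, at B3LYP-D3(BJ)/def2-SVP.

We take the shifts ahead of the barriers, starting from the level of the geometry. For the first of the triple-zeta levels, in electronic energy in the gas phase, the change from B3LYP-D3(BJ)/def2-SVP to M06-2X/def2-TZVP//B3LYP-D3(BJ)/def2-SVP raises the barrier, counted from the complex of the two partners, by 4.3 kcal/mol. For the second of them, in electronic energy in the gas phase, the change from B3LYP-D3(BJ)/def2-SVP to ωB97M-V/def2-TZVP//B3LYP-D3(BJ)/def2-SVP raises the barrier, counted from the complex of the two partners, by 1.8 kcal/mol.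

Next to these shifts we write the barriers themselves, all four in a row: with the saddle point and the minima on both sides kept as optimised at B3LYP-D3(BJ)/def2-SVP, the barrier in electronic energy above the complex of the two partners in the gas phase comes to 12.7 kcal/mol at B3LYP-D3(BJ)/def2-SVP, 11.7 kcal/mol at B3LYP-D3(BJ)/6-31G(d), 17.1 kcal/mol at M06-2X/def2-TZVP and 14.5 kcal/mol at ωB97M-V/def2-TZVP.

The reaction energies get their own corner of the board, and we keep the same order of levels. At the geometry's own level the computed result is a reaction energy of -103.7 kcal/mol in electronic energy between the minima at the two ends of the path at B3LYP-D3(BJ)/def2-SVP in the gas phase. With the other double-zeta basis set we have a reaction energy of -105.2 kcal/mol in electronic energy between the minima at the two ends of the path at B3LYP-D3(BJ)/6-31G(d)//B3LYP-D3(BJ)/def2-SVP in the gas phase. The first single point with the triple-zeta basis set yields a reaction energy of -102.1 kcal/mol in electronic energy between the minima at the two ends of the path at M06-2X/def2-TZVP//B3LYP-D3(BJ)/def2-SVP in the gas phase. Our fourth entry is a reaction energy of -108.5 kcal/mol in electronic energy between the minima at the two ends of the path at ωB97M-V/def2-TZVP//B3LYP-D3(BJ)/def2-SVP in the gas phase.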